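A: In `CN(C)[C:2](=[CH2:9])[O:1][CH2:7]/[CH:6]=[CH:8]/F>>CN(C)[C:2]([CH2:9][C@@H:8](F)[CH:6]=[CH2:7])=[O:1]` the bonds to settle are C9-C8, which forms, and O1-C7, which breaks.

B: Only those two?

A: Those two are the ones made and broken. The others change order: C2-O1 rises to a double bond and C7-C6 rises to a double bond, while C9-C2 drops to a single bond and C6-C8 drops to a single bond.

B: Take me through the reactant atom by atom.

A: C2 carries the dimethylamino group, O1 and a double bond to C9, a methylene end. O1 links on to C7, a second methylene. C7 is joined to C6, C6 has a double bond to C8, and C8 bears the fluorine.

B: So the chain runs C9, C2, O1, C7, C6, C8: six atoms, with the new bond joining its two ends and the broken bond in its middle?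

A: Yes, so the molecule stays in one piece. The product carries a dimethylamide group, with O1 as the carbonyl oxygen on C2. C9 is now a methylene between C2 and C8. C8 still bears the fluorine and is a stereocentre as drawn, and C6 and C7 end the chain as a terminal double bond.

B: Is there a ring anywhere?

A: Neither structure has a ring as drawn, and neither bears a formal charge. At the saddle point the reacting atoms form a ring of six atoms, a chair.

B: How high does that saddle point stand?

A: No structure was relaxed in a solvent: each number there rests on single points at the gas-phase geometries and is set against the gas phase; energies are electronic, at B3LYP-D3(BJ)/def2-SVP, the barrier counted from the minimum at the reactant end of the path; 0.5 kcal/mol or less counts as about the same. The calculation gives this step a barrier of 18.7 kcal/mol in the gas phase.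

B: In the conductor-like model acetonitrile lowers the barrier by 0.4 kcal/mol and toluene lowers it by 0.2 kcal/mol: both count as about the same as in the gas phase.

A: In SMD acetonitrile lowers the barrier by 0.3 kcal/mol and toluene lowers it by 0.4 kcal/mol: both count as about the same as in the gas phase.

B: Which of the two continuum models is used, the conductor-like one or SMD, moves the barrier by no more than 0.5 kcal/mol for either solvent.

A: Charges are IAO charges.

B: The labelled atoms are the six of the chain as drawn, O1, C2, C9, C8, C6 and C7, and at them C9-C8 forms, O1-C7 breaks, C2-O1 and C7-C6 rise to double bonds, and C9-C2 and C6-C8 drop to single bonds.

A: Signs aside, the labelled atoms bear 0.24 e more charge at the transition state than at the reactant end of the path. Of every 100 steps computed alike whose labelled atoms bear over 0.10 e more charge, signs aside, at the transition state, acetonitrile in the conductor-like model lowers the barrier in 64, leaves it about the same in 21 and raises it in 15: this step is one of the 21 with about the same barrier; in SMD acetonitrile leaves this step's barrier about the same.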